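Start with the bonds to make and break in `CCC[C:5]#[N+:6][CH2-:9].C[N:4]=[CH2:8]>>CCC[C:5]1=[N:6][CH2:9][N:4](C)[CH2:8]1`. C5-C8 forms, C9-N4 forms, C5-N6 drops to a double bond, and C8-N4 drops to a single bond. Nothing is cut outright: every pair of atoms bonded on the left stays bonded on the right. Look at the atoms with you at the board. N6 stands between C5 and C9, and C8 and N4 are the two atoms of the double bond in the second molecule, so a ring closes. The product `CCC[C:5]1=[N:6][CH2:9][N:4](C)[CH2:8]1` carries a five-membered ring. The propyl group stays on C5, the methyl group stays on N4, and the formal charges on N6 and C9 are gone from the right-hand side.

The step drawn here, read from left to right, is a 1,3-dipolar cycloaddition of a nitrile ylide to an imine.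

All the structures, the saddle point and the minima on both sides, were optimised at B3LYP-D3(BJ)/def2-SVP. Every other level you meet today is a single point on those structures. Two questions are open. How high is the barrier at the geometry's own level? And what do the other levels give for this one saddle point?

Take the first question. Here the level is B3LYP-D3(BJ)/def2-SVP in the gas phase, energies are told in electronic energy and a barrier is measured from the separated molecules, save where something else is named. For the step you get a barrier of 2.5 kcal/mol in electronic energy above the separated molecules at B3LYP-D3(BJ)/def2-SVP in the gas phase. The whole reaction comes with a reaction energy of -64.8 kcal/mol in electronic energy between the separate, relaxed molecules of the two sides at B3LYP-D3(BJ)/def2-SVP in the gas phase.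

Now the second question, one basis set after another. What do you find with B3LYP-D3(BJ)/6-31G(d)? The saddle point stands at a barrier of 1.1 kcal/mol in electronic energy above the separated molecules at B3LYP-D3(BJ)/6-31G(d)//B3LYP-D3(BJ)/def2-SVP in the gas phase. And from the complex? The same saddle point carries a barrier of 7.2 kcal/mol in electronic energy above the complex of the two partners at B3LYP-D3(BJ)/6-31G(d)//B3LYP-D3(BJ)/def2-SVP in the gas phase. Keep basis-set superposition in mind: with a double-zeta basis, partners that sit close use each other's basis functions, so the complex and the saddle point both come out a few kcal/mol too low relative to the separated molecules. For the reaction, this basis set brings a reaction energy of -66.2 kcal/mol in electronic energy between the separate, relaxed molecules of the two sides at B3LYP-D3(BJ)/6-31G(d)//B3LYP-D3(BJ)/def2-SVP in the gas phase. And the barrier, set beside the geometry's own level? With B3LYP-D3(BJ)/def2-SVP as the reference, B3LYP-D3(BJ)/6-31G(d)//B3LYP-D3(BJ)/def2-SVP gives a barrier, counted from the separated molecules, that is 1.4 kcal/mol lower, in electronic energy in the gas phase.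

The next basis set takes you to B3LYP-D3(BJ)/def2-TZVP. On these structures you now have a barrier of 4.2 kcal/mol in electronic energy above the separated molecules at B3LYP-D3(BJ)/def2-TZVP//B3LYP-D3(BJ)/def2-SVP in the gas phase. The reaction stands at a reaction energy of -59.0 kcal/mol in electronic energy between the separate, relaxed molecules of the two sides at B3LYP-D3(BJ)/def2-TZVP//B3LYP-D3(BJ)/def2-SVP in the gas phase. What is the shift this time? With B3LYP-D3(BJ)/def2-SVP as the reference, B3LYP-D3(BJ)/def2-TZVP//B3LYP-D3(BJ)/def2-SVP gives a barrier, counted from the separated molecules, that is 1.7 kcal/mol higher, in electronic energy in the gas phase.

One level remains, a second functional with the basis set you have just seen. What does it give for the saddle point? You find a barrier of 5.6 kcal/mol in electronic energy above the separated molecules at M06-2X/def2-TZVP//B3LYP-D3(BJ)/def2-SVP in the gas phase. Its figure for the reaction is a reaction energy of -67.1 kcal/mol in electronic energy between the separate, relaxed molecules of the two sides at M06-2X/def2-TZVP//B3LYP-D3(BJ)/def2-SVP in the gas phase. And the shift? With B3LYP-D3(BJ)/def2-SVP as the reference, M06-2X/def2-TZVP//B3LYP-D3(BJ)/def2-SVP gives a barrier, counted from the separated molecules, that is 3.1 kcal/mol higher, in electronic energy in the gas phase.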